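`CCC(=O)[C:7]1=[CH:2][O:6][C:5]1(C)C`

A: Both reactions start from the same four-membered ring of C2, O6, C5 and C7, with two methyl groups on C5 and a double bond between C2 and C7. The propanoyl member runs `CCC(=O)[C:7]1=[CH:2][O:6][C:5]1(C)C>>CCC(=O)[C:7]([CH:2]=[O:6])=[C:5](C)C`, and the cyanomethyl member runs `C[C:5]1(C)[O:6][CH:2]=[C:7]1CC#N>>C[C:5](C)=[C:7](CC#N)[CH:2]=[O:6]`.

B: What happens to the ring in each?

A: O6-C5 breaks and the ring opens. In the drawn product, C7-C5 rises to a double bond, O6-C2 rises to a double bond, and C2-C7 drops to a single bond.

B: And what has been changed?

A: One group, the one on C7. One member carries propanoyl there, joined through its carbonyl carbon. The other carries cyanomethyl, joined through its methylene carbon. C7 stays bonded to both C2 and C5, and C5 is one end of the bond that breaks. The changed group therefore sits next to an atom that loses a bond.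

B: Then two questions. How high is the barrier in each member, and how far has the breaking bond come at each transition state?

A: Barriers come first, and the convention is this: unless the sentence names something else, read every energy as electronic energy at ωB97M-V/def2-TZVP on geometries from B3LYP-D3(BJ)/def2-SVP in the gas phase and every barrier as measured from the reactant at its lowest located minimum. In the calculation, going from the propanoyl member to the cyanomethyl member raises the barrier in electronic energy above the reactant at its lowest located minimum at ωB97M-V/def2-TZVP//B3LYP-D3(BJ)/def2-SVP in the gas phase by 5.1 kcal/mol, from 23.5 kcal/mol to 28.6 kcal/mol.

B: Now the transition states. How far has the bond that breaks come in each?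

A: For this, the bond orders are of Wiberg's kind, in the IAO basis, at B3LYP-D3(BJ)/def2-SVP. Computed on that basis, the share of its change in bond order that O6-C5 has made at the transition state of the propanoyl member, 63%, is larger than that at the transition state of the cyanomethyl member, 57%.

B: Where does each transition state stand on its path?

A: The transition state of the propanoyl member is late, and the transition state of the cyanomethyl member is central.

B: And where does each step end?

A: For the two open products, the calculation finds that the reaction energy in electronic energy between the reactant and the product, each at its lowest located minimum at ωB97M-V/def2-TZVP//B3LYP-D3(BJ)/def2-SVP in the gas phase for the cyanomethyl member, -21.2 kcal/mol, is lower than that for the propanoyl member, -12.9 kcal/mol.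

B: What do the barriers look like on the geometry's own level?

A: There, the barrier in electronic energy above the reactant at its lowest located minimum at B3LYP-D3(BJ)/def2-SVP in the gas phase for the cyanomethyl member, 25.0 kcal/mol, is higher than that for the propanoyl member, 19.7 kcal/mol.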